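Which bonds change, in which order and at what barrier in the step `C/[N+:6]([CH2-:3])=[CH:4]/[C:2](C)=O.C[C:7](CC#N)=[CH2:9]>>C[N:6]1[CH2:3][CH2:9][C@:7](C)(CC#N)[C@@H:4]1[C:2](C)=O`, where partner A is `[CH2-:3]/[N+:6](C)=[CH:4]\[C:2](C)=O`, which bears C2, C3, C4 and N6, and partner B is `[CH2:9]=[C:7](C)CC#N`, which bears C7 and C9?

Answer, starting from the frontier orbitals: partner A has the HOMO of partner A at -5.2 eV at B3LYP-D3(BJ)/def2-SVP and the LUMO of partner A at -1.3 eV at B3LYP-D3(BJ)/def2-SVP. Partner B has the HOMO of partner B at -7.5 eV at B3LYP-D3(BJ)/def2-SVP and the LUMO of partner B at -0.3 eV at B3LYP-D3(BJ)/def2-SVP. Which partner gives electrons to which? The gap from the HOMO of partner A to the LUMO of partner B at B3LYP-D3(BJ)/def2-SVP, 4.9 eV, is smaller than the gap from the HOMO of partner B to the LUMO of partner A at B3LYP-D3(BJ)/def2-SVP, 6.2 eV. The charges are IAO charges and the bond orders are of Wiberg's kind, in the IAO basis, at B3LYP-D3(BJ)/def2-SVP. Partner A has given up 0.05 e of charge at the transition state, and partner B has taken up 0.05 e of charge at the transition state.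

As drawn, from left to right, this step is a 1,3-dipolar cycloaddition of an azomethine ylide to an alkene.

From the drawing, two bonds form, C4-C7 and C3-C9, and the C7-C9 and C4-N6 double bonds drop to single bonds. The product holds a five-membered ring of N6, C3, C9, C7 and C4. N6 carries a methyl group, C4 carries the acetyl group through C2, and C7 carries a methyl and a cyanomethyl group, while C3 and C9 are methylene ends. Do the two new bonds form at one pace, and where does the saddle point lie between the ends of the path?

The saddle point has C4-C7 at 2.70 Å and C3-C9 at 2.12 Å at the transition state. The finished ring has C4-C7 at 1.57 Å at the product end of the path and C3-C9 at 1.54 Å. The bond order of C3-C9 at the transition state, 0.42, is larger than that of C4-C7, 0.19. The former double bond appears there as C7-C9 with a bond order of 1.52 at the transition state. C4-C7 has made 19% of its change in bond order, and C3-C9 has made 41% of its change in bond order. Along the path C3-C9 changes before C4-C7. The two forming bonds have made 30% of their change in bond order on average at the transition state. This is an early transition state, and the path runs in one stage.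

How high is the climb to this point? The level is PBE0-D3(BJ)/def2-TZVP//B3LYP-D3(BJ)/def2-SVP in the gas phase, the energies are given in electronic energy and a barrier is counted from the complex of the two partners, unless something else is named. The calculation gives a barrier of 9.1 kcal/mol in electronic energy above the complex of the two partners at PBE0-D3(BJ)/def2-TZVP//B3LYP-D3(BJ)/def2-SVP in the gas phase. What does it cost to bend each partner into its saddle-point shape? The electronic distortion energy of partner A at B3LYP-D3(BJ)/def2-SVP in the gas phase, 10.7 kcal/mol, and that of partner B, 10.7 kcal/mol, are about the same. The bent partners meet with an electronic interaction energy of -20.5 kcal/mol between the two distorted partners at the transition state at B3LYP-D3(BJ)/def2-SVP in the gas phase. Where does the step end? The computed path closes with a reaction energy of -42.1 kcal/mol in electronic energy between the minima at the two ends of the path at PBE0-D3(BJ)/def2-TZVP//B3LYP-D3(BJ)/def2-SVP in the gas phase.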